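Bonds to keep track of in `C[C@H:4]1[CH:2]=[CH:8][CH2:3][N:6]=[N:5]1>>C/[CH:4]=[CH:2]\[CH:8]=[CH2:3].[N:6]#[N:5]`: C4-N5 breaks, C3-N6 breaks, and the bonds to be made are made out of bonds already there, with no pair of separate atoms newly joined. As drawn, from left to right, this step is a retro-Diels-Alder loss of dinitrogen from a 3,6-dihydropyridazine to a diene.

Start with the reactant. It is one six-membered ring, read round as C4, C2, C8, C3, N6, N5 and back to C4: four carbons and two adjacent nitrogens. N6 and N5 share a double bond, C2 and C8 share another, and the other four ring bonds are single as drawn. C4 carries the methyl group and one hydrogen, and it is the one stereocentre of the molecule. C3 is a methylene carbon with two hydrogens and no other group. C2 and C8 carry one hydrogen each, and the two nitrogens carry none. Each nitrogen has one carbon neighbour: N5 has C4 and N6 has C3. The two bonds that break are therefore the two carbon-nitrogen bonds of the ring, one at the methyl-bearing carbon and one at the methylene carbon. The methyl carbon has no label, and none of its bonds is among the changes. There are no formal charges on either side: one neutral molecule on the left, two neutral molecules on the right.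

Breaking C4-N5 and C3-N6 opens the ring and separates the two nitrogens from the four ring carbons. N6-N5 rises to a triple bond. C4-C2 rises to a double bond, C8-C3 rises to a double bond, and C2-C8 drops to a single bond. What is new on the carbon side is an open chain with a double bond at each end: C3 is now a terminal methylene, and C4 bears the methyl group and one hydrogen and is no longer a stereocentre, with the methyl group and C8 drawn cis across its double bond. On the other side stands dinitrogen, its two atoms bonded to each other alone.

Both barriers count from the reactant at its lowest located minimum, at B3LYP-D3(BJ)/def2-SVP, with geometries and harmonic frequencies of that level, as an ideal gas at 298.15 K and 1 atm; in this class one molecule passes through the saddle point. From electronic to Gibbs free energy a barrier adds three changes: zero-point energy, thermal enthalpy, and entropy times minus the temperature. A correction of -2.1 kcal/mol leads from 11.9 kcal/mol in electronic energy to 9.8 kcal/mol in free energy. One molecule keeps its translation and nearly all its rotation: the entropy term alone comes to -0.3 kcal/mol. In the 337 reactions counted for this class the median correction is -1.9 kcal/mol, four in five from -2.3 kcal/mol to -1.3 kcal/mol; here it lies inside that range. A margin of 0.6 kcal/mol around the electronic barrier less 1.9 kcal/mol took in at least four in five of these reactions: keep it for a further reaction. What the median correction gives here, 10.0 kcal/mol, misses the computed 9.8 kcal/mol by 0.2 kcal/mol: inside the margin.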